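The acetyl(methyl)amino member is drawn as `C[c:6]1[n:8][n:5][cH:3][n:2][n:9]1.CC(=O)N(C)[C:1](C)=[CH2:11]>>CC(=O)N(C)[C@:1]1(C)[C@H:3]2[N:5]=[N:8][C@:6](C)([N:9]=[N:2]2)[CH2:11]1`, and the methyl member as `C[c:6]1[n:8][n:5][cH:3][n:2][n:9]1.C[C:1](C)=[CH2:11]>>C[C@:6]12[N:8]=[N:5][C@H:3]([N:2]=[N:9]1)[C:1](C)(C)[CH2:11]2`. The two reactions shown share their class: either one, taken from left to right as drawn, is a Diels-Alder reaction of an azine with an alkene or allene.

Both members start from the same azine, a six-membered ring running C6, N8, N5, C3, N2, N9, with four ring nitrogens, a methyl group on C6 and a hydrogen on C3. Beside it on the left-hand side stands a separate alkene, whose double bond joins C1 to the methylene end C11. The right-hand side of each member is a single bicyclic molecule: three six-membered rings share the bridgehead carbons C3 and C6, which are linked by the bridges N5=N8, N2=N9 and C1-C11. Two bonds are new on the right-hand side: C6-C11 forms, and C3-C1 forms. The double bond between C1 and C11 is gone, as C11-C1 drops to a single bond. In the former azine ring, C6-N9, N2-C3, C6-N8 and N5-C3 each drop to a single bond, while N9-N2 and N8-N5 each rise to a double bond. The one changed group stands on C1. In the acetyl(methyl)amino member, C1 bears the acetyl(methyl)amino group through its nitrogen, beside a methyl group; in the methyl member, a second methyl group takes that place. On the left-hand side, the group is therefore on an alkene carbon. On the right-hand side, it remains on C1, a bridge carbon bonded to the bridgehead C3 and to C11.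

The four numbers rest on the structures optimised at B3LYP-D3(BJ)/def2-SVP; neither the kind of energy nor the medium changes: each number is an electronic reaction energy in the gas phase; reaction energies are ranked with their signs, the more negative being the lower, and not ranked at 1.0 kcal/mol or less apart; either member's reaction energy is a difference between the separate, relaxed molecules of the two sides: right-hand side less left-hand side. At M06-2X/def2-TZVP, -19.4 kcal/mol is computed as the reaction energy of the acetyl(methyl)amino member, -22.1 kcal/mol as that of the methyl member; the two differ by 2.7 kcal/mol, with the methyl member the lower. The acetyl(methyl)amino member has a reaction energy of -22.4 kcal/mol at ωB97M-V/def2-TZVP, the methyl member one of -24.7 kcal/mol: a difference of 2.3 kcal/mol, and the methyl member lies lower. The methyl member's reaction energy less the acetyl(methyl)amino member's equals the energy of an exchange on paper, in which the methyl member's reaction runs forwards and the acetyl(methyl)amino member's backwards. From M06-2X/def2-TZVP to ωB97M-V/def2-TZVP, -3.0 kcal/mol is the shift of the acetyl(methyl)amino member's reaction energy and -2.6 kcal/mol that of the methyl member's; with its sign, the difference is -2.7 kcal/mol before and -2.3 kcal/mol after the change, 0.4 kcal/mol apart. Within the class (319 counted pairs from 277 reactions), 0.3 kcal/mol is the median size of a difference's change, 2.9 kcal/mol that of a reaction energy's shift; in eight pairs out of ten the change is 0.7 kcal/mol or less; for the 234 pairs that can be ranked at M06-2X/def2-TZVP, the ranking at ωB97M-V/def2-TZVP is the same in 206, reversed in none and too close to call in 28; the pairs counted for the class include this pair. For one more pair from the class, carry the difference at M06-2X/def2-TZVP over unchanged; eight times out of ten the difference at ωB97M-V/def2-TZVP lies within 0.7 kcal/mol of that; the ranking is kept in 206 of 234 ranked pairs; one reaction energy alone shifts by 2.9 kcal/mol in the median, at least double the 0.3 kcal/mol of a difference; agreement between the two settings is counted; the accuracy of either level is a separate matter. This pair: a change of 0.4 kcal/mol in the difference, within the 0.7 kcal/mol that covers eight pairs in ten; the methyl member stays the lower member, at M06-2X/def2-TZVP and at ωB97M-V/def2-TZVP.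

How often such an estimate holds was counted on some computed cases of the class; for further cases it may hold less often.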